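`CC(=O)Oc1ccccc1-[n:5]1[n:4][n:6][c:9](C)[n:8]1`

A: Two bonds have to break, C9-N6 and N5-N4, in `CC(=O)Oc1ccccc1-[n:5]1[n:4][n:6][c:9](C)[n:8]1>>CC(=O)Oc1ccccc1[N-:5][N+:8]#[C:9]C.[N:4]#[N:6]`. The drawing shows no new link between atoms that were apart.

B: What stays in place?

A: The ring on the left has five atoms. N5 remains joined to N8, the aryl group stays on N5 and the methyl group stays on C9. On the right N5 carries a formal negative charge, N8 a formal positive charge, and C9-N8 is drawn as a triple bond. N4 and N6 depart as a separate molecule, with N4-N6 drawn as a triple bond too.

A: The step drawn here, read from left to right, is a loss of dinitrogen from a 2,5-disubstituted tetrazole to a nitrile imine.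

B: How high is the saddle point, and does its height depend on which energy we quote?

A: Our convention first: unless something else is named, an energy here is an electronic energy at ωB97M-V/def2-TZVP on geometries from B3LYP-D3(BJ)/def2-SVP in the gas phase, and a barrier is counted from the reactant at its lowest located minimum. For the bare electronic energy the calculation gives a 45.6 kcal/mol barrier in electronic energy above the reactant at its lowest located minimum at ωB97M-V/def2-TZVP//B3LYP-D3(BJ)/def2-SVP in the gas phase.

B: What comes next?

A: Next comes a 42.0 kcal/mol barrier in electronic energy with zero-point energy above the reactant at its lowest located minimum at ωB97M-V/def2-TZVP//B3LYP-D3(BJ)/def2-SVP in the gas phase.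

B: Enthalpy next?

A: Enthalpy gives a 42.6 kcal/mol barrier in enthalpy above the reactant at its lowest located minimum at ωB97M-V/def2-TZVP//B3LYP-D3(BJ)/def2-SVP in the gas phase.

B: What exactly is the free energy of activation?

A: It is the thermodynamic price of carrying the reactant to the transition state at fixed temperature and pressure, the quantity that enters a rate constant through the exponential.

B: And its value here?

A: The harmonic treatment yields a 41.8 kcal/mol barrier in free energy (harmonic, 1 atm) above the reactant at its lowest located minimum at ωB97M-V/def2-TZVP//B3LYP-D3(BJ)/def2-SVP in the gas phase.

B: What does the treatment of the low modes do?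

A: Treated after Grimme, they give a 41.7 kcal/mol barrier in free energy (low modes after Grimme, 1 atm) above the reactant at its lowest located minimum at ωB97M-V/def2-TZVP//B3LYP-D3(BJ)/def2-SVP in the gas phase.

B: And the standard state?

A: Moving the harmonic value to the molar standard state yields a 41.8 kcal/mol barrier in free energy (harmonic, 1 M) above the reactant at its lowest located minimum at ωB97M-V/def2-TZVP//B3LYP-D3(BJ)/def2-SVP in the gas phase. The same change with the Grimme treatment brings a 41.7 kcal/mol barrier in free energy (low modes after Grimme, 1 M) above the reactant at its lowest located minimum at ωB97M-V/def2-TZVP//B3LYP-D3(BJ)/def2-SVP in the gas phase.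

B: Where does the step lead?

A: The step has a reaction energy of 19.1 kcal/mol in electronic energy between the minima at the two ends of the path at ωB97M-V/def2-TZVP//B3LYP-D3(BJ)/def2-SVP in the gas phase. The step also shows a reaction energy of 16.6 kcal/mol in electronic energy between the minima at the two ends of the path at B3LYP-D3(BJ)/def2-SVP in the gas phase.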